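`C[C:3](=[O:6])[C@H:5](c1ccoc1)[SiH:1](C)C>>C/[C:3]([O:6][SiH:1](C)C)=[CH:5]/c1ccoc1`

`C[C:3](=[O:6])[C@H:5](C(F)F)[SiH:1](C)C>>C/[C:3]([O:6][SiH:1](C)C)=[CH:5]/C(F)F`

Taken from left to right as drawn, the one reaction is a 1,3-shift of a silyl group from carbon to oxygen and so is the other.

The single change between the two structures is the group on C5: the 3-furyl member has a furan ring there, joined through a ring carbon, and the difluoromethyl member has a carbon bearing two fluorines and one hydrogen. On the left-hand side of each reaction stands a methyl ketone. Its carbonyl carbon C3 has a double bond to O6 and a single bond to C5, and C5 bears one hydrogen, the varied group and a dimethylsilyl group attached through Si1. On the right-hand side of each reaction stands a silyl enol ether. In both members the right-hand side has the Si1-O6 bond, which the left-hand side lacks, and the Si1-C5 bond is lost. C3-O6 drops to a single bond, and C5-C3 rises to a double bond. The varied group sits on C5 on both sides, directly on an atom whose bonds change. On the left-hand side, Si1 is bonded to that same carbon; on the right-hand side, C3 and O6 stand between Si1 and that carbon.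

Gas phase and electronic energy are common to the four reaction energies; lower means further towards the negative; at 1.0 kcal/mol or less apart, two reaction energies are too close to call; right-hand side less left-hand side, taken between the reactant and the product, each at its lowest located minimum: that is either member's reaction energy; the same structures, those optimised at B3LYP-D3(BJ)/def2-SVP, are used at both levels.

The 3-furyl member's reaction energy at M06-2X/def2-TZVP amounts to -15.4 kcal/mol, the difluoromethyl member's to -11.5 kcal/mol; the two differ by 3.9 kcal/mol, with the 3-furyl member the lower.

At ωB97M-V/def2-TZVP the 3-furyl member shows a reaction energy of -12.4 kcal/mol, the difluoromethyl member one of -8.9 kcal/mol: the 3-furyl member is lower in reaction energy by 3.5 kcal/mol.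

The difference, the difluoromethyl member's reaction energy less the 3-furyl member's, is itself a reaction energy: that of a formal exchange, the difluoromethyl member's reaction run forwards and the 3-furyl member's run backwards.

On going from M06-2X/def2-TZVP to ωB97M-V/def2-TZVP the reaction energy of the 3-furyl member shifts by +3.0 kcal/mol, the one of the difluoromethyl member by +2.6 kcal/mol; the difference reads +3.9 kcal/mol at M06-2X/def2-TZVP and +3.5 kcal/mol at ωB97M-V/def2-TZVP and so changes by 0.4 kcal/mol.

For 196 pairs from 185 reactions of the class, signs aside, the median is 3.0 kcal/mol for a reaction energy's shift and 0.3 kcal/mol for a difference's change, and 0.6 kcal/mol bounds the change in eight pairs out of ten; for the 144 pairs that can be ranked at M06-2X/def2-TZVP, the ranking at ωB97M-V/def2-TZVP is the same in 134, reversed in none and too close to call in 10; this pair is part of that count.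

For a pair of the class that was not counted, no correction is applied: the difference at M06-2X/def2-TZVP is taken over at ωB97M-V/def2-TZVP, and eight times out of ten that misses by 0.6 kcal/mol or less; the lower member stays the lower in 134 of 144 pairs that can be ranked; the 0.3 kcal/mol of a difference compares with 3.0 kcal/mol for a reaction energy on its own: at least double; what is measured is the change of level, not the error of either level.

For this pair the rule is off by 0.4 kcal/mol, a miss within the 0.6 kcal/mol that covers eight pairs in ten; the 3-furyl member stays the lower member, at M06-2X/def2-TZVP and at ωB97M-V/def2-TZVP.

How often such an estimate holds was counted on some computed cases of the class; for further cases it may hold less often.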